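I read the drawing: `C(=O)C1[C@@H](C[CH:5]=[O:3])[C@@]2(CCCC(C)([C@H]2CC=1)C)C.C1CC[N:9]([C@@H]1[C:10](=O)[OH:2])[C:11]1CCOC[CH:6]=1>>C1CC[C@]2([C@H](C[C@@H:5]([C@@H:6]3/[C:11](CCOC3)=[N+:9]3/CCC[C@H]3[C:10](=O)[O-:2])[OH:3])C(C=O)=CC[C@@H]2C1(C)C)C`. C5 is the aldehyde carbon on the side chain of the substrate, bonded to O3 and to a methylene group. The other aldehyde group of the substrate sits on a ring alkene carbon and bears no label. In the pyranone proline enamine, C6 is the alkene carbon double-bonded to C11. C11 carries N9, the ring nitrogen of the proline unit. C10 is the carbon of the acid group on that unit, and O2 holds H2.

Now the changes as drawn. C5-C6 is a new bond. O3-H2 is a new bond. H2-O2 is lost. C5-O3 drops to a single bond, C11-C6 drops to a single bond, and N9-C11 rises to a double bond. The product carries a positive charge on N9 and a negative charge on O2. As drawn, the step is an addition of a proline enamine to an aldehyde.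

Which number do I call the barrier? Which kind of energy stands behind it? From which zero do I count it?

I fix my terms here: numbers mean gas-phase electronic energy, counted from the isolated molecules, save where noted. The source of energies and coordinates is the neural network potential OrbMol v2.

The computation gives a barrier of 5.3 kcal/mol in electronic energy above the separate molecules. Now I change the kind of energy. The treatment of low modes after Grimme gives each vibration an entropy between that of a harmonic oscillator and that of a free rotor, nearer the rotor the softer the vibration, while zero-point energy and enthalpy stay harmonic. On the scale of free energy (low modes after Grimme, 298 K, 1 atm), the barrier counted from the isolated molecules lies 17.1 kcal/mol above its value in electronic energy. I write this down as a barrier of 22.4 kcal/mol in free energy above the separated molecules. The path began from a single initial conformer.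

Next comes the zero. I have two partners, and they offer two zeros. From the complex of both partners the electronic barrier is 9.7 kcal/mol higher than from the isolated molecules. I note a barrier of 15.0 kcal/mol in electronic energy above the partners' complex. Beside it I note a barrier of 16.7 kcal/mol in free energy above the complex of both partners.

Where does the step lead? It has a reaction energy of -1.1 kcal/mol in electronic energy from the first minimum to the last (counted from the reactants' complex, not from the separate molecules). The potential was built to copy ωB97M-V in def2-TZVPD. The energy of the saddle point was lowered by three tenths of a kcal/mol, a shift fitted to DFT on like steps. Zero-point energy is not part of the electronic energies, and a hydrogen moves in this step.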